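`[CH2:2]=[N+:4]=[N-:3].C[C:1]([N+](=O)[O-])=[CH2:8]>>C[C@@:1]1([N+](=O)[O-])[N:3]=[N:4][CH2:2][CH2:8]1`

`[CH2:2]=[N+:4]=[N-:3].CS[C:1](C)=[CH2:8]>>CS[C@@:1]1(C)[N:3]=[N:4][CH2:2][CH2:8]1`

Read from left to right, both reactions drawn here are of one class: each is a 1,3-dipolar cycloaddition of a diazo compound to an alkene.

Same in both the nitro member and the methylthio member: one molecule is diazomethane, with C2 as its carbon, N4 as the central nitrogen and N3 as the terminal nitrogen. The alkene is built alike too: C8 is a terminal methylene, double-bonded to C1, and C1 carries a methyl group. Two bonds form, C2-C8 and N3-C1. C8-C1 drops to a single bond, C2-N4 likewise. The one change is the other substituent on C1: a nitro group, attached through its nitrogen, in the nitro member; a methylthio group, attached through its sulfur, in the methylthio member. The changed group sits directly on C1, an atom that takes a new bond, and one atom away from C8. Each product is a five-membered ring of C1, N3, N4, C2 and C8, with a nitrogen-nitrogen double bond. In the ring, C1 keeps its methyl group and the changed group, and C2 and C8 are methylene carbons.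

At 1.0 kcal/mol or less a gap counts as too close to call; the level B3LYP-D3(BJ)/def2-SVP and the gas phase apply to every barrier here; both members' barriers are counted from the separated molecules; no structure is optimised anew for the other kind of energy: geometries and harmonic frequencies are those of B3LYP-D3(BJ)/def2-SVP; a zero-point-corrected energy holds the electronic energy and the zero-point energy of the harmonic vibrations.

In electronic energy the calculation gives 5.6 kcal/mol for the nitro member and 12.3 kcal/mol for the methylthio member, a gap of 6.7 kcal/mol with the nitro member as the lower.

The barriers in the zero-point-corrected energy are 7.7 kcal/mol for the nitro member and 14.2 kcal/mol for the methylthio member: the nitro member has the lower barrier, by 6.5 kcal/mol.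

With the change of the kind of energy the nitro member's barrier moves by +2.1 kcal/mol and the methylthio member's by +1.9 kcal/mol: the gap (the methylthio member's barrier less the nitro member's) goes from +6.7 kcal/mol to +6.5 kcal/mol and so moves by 0.2 kcal/mol.

Among 122 counted pairs that 139 reactions of the class form, a barrier's move has a median size of 1.9 kcal/mol, a gap's move one of 0.2 kcal/mol, and eight of ten gaps move by no more than 0.3 kcal/mol; the order that is called in electronic energy, in 102 pairs, stands in the zero-point-corrected energy in 102, is turned round in none and is too close to call in none; the count takes in this pair too.

When a further pair of the class is taken up, the estimate of the gap in the zero-point-corrected energy is the gap in electronic energy, to within 0.3 kcal/mol in eight cases of ten; the barriers themselves move at least twice as far: 1.9 kcal/mol in the median against 0.2 kcal/mol; these numbers are on the change of the kind of energy alone, not on how true the harmonic treatment is.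

For this pair the gap's move is 0.2 kcal/mol: within the 0.3 kcal/mol that covers eight cases of ten; and the order stands: the lower barrier is the nitro member's in electronic energy and in the zero-point-corrected energy.

How often such an estimate holds was counted on some computed cases of the class; for further cases it may hold less often.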